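The forecaster could see the drawn structures and the list of bonds that change, and it could see no number of the calculation. The reaction as drawn is `n1c(N2CCN(C)CC2)nc(NC2CCCC2)c(Br)[c:5]1[Cl:8].c1cccc[c:3]1[O-:2]>>C1C(Nc2c([c:5](nc(N3CCN(C)CC3)n2)[O:2][c:3]2ccccc2)Br)CCC1.[Cl-:8]`. The step is an attack by an anionic nucleophile at an aromatic carbon that carries a halogen.

What do the structures show? In the substrate, a six-membered ring with two nitrogens carries C5, which bears Cl8 and stands next to the ring carbon that bears bromine. Two further ring carbons carry a methylated piperazine ring and a cyclopentylamino group. In the phenoxide, O2 is bonded to C3 and bears the negative charge. In the product, C5-O2 is a new bond and C5-Cl8 is lost, with Cl8 leaving as chloride.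

How high should the barrier be? The forecaster reasoned that the ring nitrogens would activate C5. It thought the bromine would add some inductive pull. The forecaster argued that the two nitrogen substituents would feed electron density into the ring and make it a poor electrophile. Phenoxide was thought to be a delocalised, weak nucleophile. The forecaster expected the bare anion to be well stabilised beside the substrate in the gas phase. It reasoned that leaving this arrangement should cost energy, and that the charge on oxygen would have to spread onto a donor-rich ring. The forecaster reasoned that these costs should fix the barrier.

How long should the two bonds be at the saddle point? The forecaster expected the forming C5-O2 bond to be longer than a finished aryl ether bond. The forecaster expected C5-Cl8 to be stretched beyond its normal length, because the poor ring could not hold the added charge and chloride loss should be under way.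

How high is the barrier in the calculation? OrbMol v2 (a neural network potential) produced geometries and energies. Gas-phase electronic energy is meant, counted from the partners' complex. The computation gives a barrier of 7.9 kcal/mol. The blind guess of 20.0 kcal/mol for the barrier was 12.1 kcal/mol too high. Only one starting conformer and arrangement of the partners was followed.

And the two sides of the step? This reaction has a -31.9 kcal/mol reaction energy, from one end of the path to the other, where the products lie together as one complex.

How far has the oxygen come at the saddle point? Bond orders (Wiberg) and charges were taken from GFN2-xTB. The computed structure shows C5-O2 at 1.85 Å in the transition state. The guess of 1.85 Å for C5-O2 proved right to the printed digit. The finished ether has C5-O2 measuring 1.36 Å at the end of the path. The picture of the saddle point carries a C5-O2 bond order of 0.42 at the transition state and a C3-O2 bond order of 1.21.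

And the bond to chlorine? The optimised geometry carries a C5-Cl8 bond order of 0.89. Beside that stand C5-Cl8 measuring 1.73 Å at the reactant end of the path and C5-Cl8 measuring 1.78 Å in the transition structure. The guess of 2.05 Å for C5-Cl8 was 0.27 Å too long. The potential was trained to match ωB97M-V/def2-TZVPD. The energy of the saddle point was lowered by three tenths of a kcal/mol, to agree with DFT on like steps.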